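A: Which bonds have to be made and broken in this reaction?

B: Read them off the labelled atoms of the reaction as drawn: `C[N+:2](=[CH2:6])[N-:7]C(=O)C(F)(F)F.N#CC[C:3]#[CH:5]>>C[N:2]1[CH2:6][C:3](CC#N)=[CH:5][N:7]1C(=O)C(F)(F)F`. As drawn, from left to right, this step is a 1,3-dipolar cycloaddition of an azomethine imine to an alkyne. Two bonds have to be made, C6-C3 and N7-C5. No bond breaks outright; two bonds change their order. C6-N2, a double bond in the azomethine imine, drops to a single bond. C3-C5, a triple bond in the alkyne, drops to a double bond.

Now look at what sits at each reacting atom. In the azomethine imine, C6 is a methylene end attached to N2. N2 carries the positive formal charge and a methyl group. Its neighbour N7 carries the negative formal charge and an acyl group, a carbonyl whose carbon bears a trifluoromethyl group. In the alkyne, C5 is the end that bears a hydrogen, and C3 bears a methylene group with a cyano group on it. The methylene end C6 is joined to C3, the substituted alkyne carbon, and N7 is joined to C5, the carbon with the hydrogen. The product is a five-membered ring of N2, C6, C3, C5 and N7, and it is drawn with neither formal charge.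

All barriers rest on electronic energies from B3LYP-D3(BJ)/def2-SVP; the zero of every barrier is the separated molecules; a solvent model enters by single points alone, on the geometries optimised in the gas phase. For this step a barrier of 5.4 kcal/mol in the gas phase stands beside one of 10.6 kcal/mol in a conductor-like polarizable continuum model of acetonitrile, and the shift is +5.2 kcal/mol. Taking the 187 counted steps of the class together, the median shift of the barrier is +3.1 kcal/mol; eight of ten lie between +1.7 kcal/mol and +5.7 kcal/mol; this step, itself counted, lies within that span. With a further step of the class in view, to get the barrier in the conductor-like model of acetonitrile, add 3.1 kcal/mol to the one in the gas phase; the margin on that is 2.6 kcal/mol, the farthest that the span runs from its median; the margin is on the shift alone, not on how true the continuum model is; at 2.6 kcal/mol the margin is over half of the median's 3.1 kcal/mol: the rule says which way the barrier shifts rather than how far. With this step's own numbers the rule reads 5.4 kcal/mol plus 3.1 kcal/mol, or 8.5 kcal/mol, and the calculation in the conductor-like model of acetonitrile has 10.6 kcal/mol; the gap, 2.1 kcal/mol, lies inside the margin; had nothing been added, 5.2 kcal/mol would lie between the two.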